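Problem. The reactant `CC/C(O)=C(/N)O` splits into `C=C(O)C(N)=O` and methane, `C`, in a single step: `N/[C:1]([OH:9])=[C:3](\O)[CH2:2][CH3:6]>>N[C:1](=[O:9])[C:3](O)=[CH2:2].[CH4:6]`. How high is the barrier, and where does the saddle point stand between the two sides? On the convention wanted: barriers are counted from the reactant as the data set optimised it on its own; unless something else is named they are given in electronic energy, in the gas phase, at B3LYP-D3/TZVP. The energies are the RGD1 data set's own, at B3LYP-D3/TZVP; the set assigned the saddle point to this reaction with a trained classifier and reports no path followed from it at a DFT level; bond orders and charges are ours, at B3LYP-D3(BJ)/def2-SVP on the data set's geometries.

Solution. Read the structures as drawn. H9 is bonded to O9, O9 to C1, C1 is doubly bonded to C3, C3 carries the methylene carbon C2, and C2 carries the methyl carbon C6. In the products the former H9 is bonded to C6, and methane is a molecule of its own. So O9-H9 breaks, C2-C6 breaks and C6-H9 forms. C1-O9 rises to a double bond, C1-C3 drops to a single bond, and C2-C3 rises to a double bond. The six atoms H9, O9, C1, C3, C2 and C6 close a ring at the transition state. An amino group stays on C1 and a hydroxyl group stays on C3.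

How high is the climb? The forecaster reasoned that the hydrogen has to be handed to a plain methyl carbon, which it thought could do nothing to steady charge or radical character. The forecaster argued that the carbon-carbon bond to be given up is an ordinary alkyl bond. It reasoned that the amino and hydroxyl groups would help the double bond to shift and the carbonyl to form, but it thought that they would not make the alkyl bond cheaper to break. The barrier was therefore expected to be high. The calculation gives a 53.0 kcal/mol barrier in electronic energy at B3LYP-D3/TZVP in the gas phase (above the reactant as the data set optimised it on its own). On the height of the barrier: the blind forecast of 62.0 kcal/mol for the barrier in electronic energy at B3LYP-D3/TZVP in the gas phase (above the reactant as the data set optimised it on its own) came out 9.0 kcal/mol too high. For the balance of the two sides the calculation gives a reaction energy of -12.2 kcal/mol in electronic energy at B3LYP-D3/TZVP in the gas phase (between the molecules of the two sides, each as the data set optimised it on its own). For the back reaction, methane adding to the enol amide, it gives a 65.2 kcal/mol reverse barrier in electronic energy at B3LYP-D3/TZVP in the gas phase (above the separate products, each as the data set optimised it on its own).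

What does the ring look like at the saddle point? The forecaster expected the alkyl bond to be stretched a long way, since it thought that such a bond has no multiple character to hold on to. The bond from oxygen to hydrogen should be stretched moderately, with the hydrogen expected to stay closer to oxygen than to carbon. The calculation places C6-H9 at 1.51 Å and O9-H9 at 1.15 Å and C2-C6 at 2.25 Å at the transition state. On the carbon-carbon bond: the forecast of 2.15 Å for C2-C6 came out 0.10 Å too short, which counts as a hit. On the bond from oxygen to hydrogen: the forecast of 1.28 Å for O9-H9 came out 0.13 Å too long, which counts as a hit.

How far has each bond come? A word on the measure: the bond orders are of Wiberg's kind, in the IAO basis and the charges are IAO charges, at B3LYP-D3(BJ)/def2-SVP on the data set's geometries. The bonds within the ring can then be set side by side: C2-C6 has made 59% of its change in bond order at the transition state, O9-H9 has made 39% of its change in bond order, and C6-H9 has made 34% of its change in bond order. The calculation finds that at the transition state, C6-H9 is less advanced than C2-C6, and that at the transition state, O9-H9 is less advanced than C2-C6. The three bonds that only change their order stand at the saddle point as C1-O9 with a bond order of 1.27 at the transition state, C1-C3 with a bond order of 1.28 and C2-C3 with a bond order of 1.40. The methyl carbon carries -0.61 e on C6, and the hydrogen next to it 0.29 e on H9. On the position of the saddle point: the three forming and breaking bonds have made 44% of their change in bond order on average, and the saddle point is central.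

The answer: a barrier of 53.0 kcal/mol in electronic energy at B3LYP-D3/TZVP in the gas phase (above the reactant as the data set optimised it on its own); a central transition state.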